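Looking at the two structures on the board, the forecaster thought of a dipole adding across a triple bond to close a five-membered ring. Let us fix the names before we go on: partner A is `C=CC[N+:8](=[CH2:7])[O-:5]`, which bears O5, C7 and N8, and partner B is `[CH:3]#[C:1]Br`, which bears C1 and C3. As drawn, C7-C3 forms and O5-C1 forms, and the product `C=CC[N:8]1[CH2:7][CH:3]=[C:1](Br)[O:5]1` carries the bromine on C1, next to the ring oxygen.

For the barrier, the forecaster reasoned that the bromine would be only a weak help to the alkyne. It reasoned also that an alkyne would pay more in distortion than an alkene, since both reacting carbons would have to bend out of line. With a plain alkyl group on nitrogen, the forecaster expected a barrier in the middle of the range for such ring closures.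

For the geometry, the forecaster mistook the carbon end of partner A for the better nucleophile, which in a nitrone is the oxygen end, and judged that carbon-carbon bonds would reach further. It therefore expected the carbon-carbon contact to be the shorter of the two at the saddle point, and it expected the oxygen-carbon contact to stay longer. The forecaster reasoned that both contacts would still be some way from their final lengths and that the alkyne would be only partly bent, so it expected a central transition state.

Now we turn to the computed saddle point, where the reacting atoms form a ring of five atoms. We start with the carbon-carbon contact, and the optimised structure has C7-C3 measuring 2.26 Å at the transition state. The forecast of 2.20 Å for C7-C3 was 0.06 Å too short, which counts as a hit. In the product this bond ends as C7-C3 measuring 1.51 Å at the product end of the path.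

Next we look across the ring at the oxygen end, where we find O5-C1 measuring 2.17 Å at the transition state. On this second distance, the forecast of 2.35 Å for O5-C1 was 0.18 Å too long. The guess that the carbon-carbon contact would be the shorter of the two does not hold. The ring oxygen finally sits with O5-C1 measuring 1.36 Å at the product end of the path.

Before we ask how much bonding these distances carry, one convention for the board: the charges are IAO charges and the bond orders are of Wiberg's kind, in the IAO basis, at B3LYP-D3(BJ)/def2-SVP. In those terms, the bond order of C7-C3 at the transition state, 0.30, and that of O5-C1, 0.27, are about the same. The bonds inside the two partners respond as well, and we read a bond order of 1.43 for C7-N8 at the transition state and a bond order of 2.52 for C3-C1. As for the course of the path, along the path the bonds change in one stage, and the calculation assigns a synchronicity of 0.91 at the transition state. Electron flow between the fragments is the next thing to note: partner A has given up 0.08 e of charge at the transition state.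

How far along does all this place the saddle point? Here on average the two forming bonds stand at 28% of their change in bond order at the transition state. Regarding its position on the path, the blind forecast that the transition state would be central does not hold: the transition state is early.

That leaves the energies, and again a convention comes in front: barriers are counted from the complex of the two partners; unless something else is named they are given in electronic energy, in the gas phase, at ωB97M-V/def2-TZVP//B3LYP-D3(BJ)/def2-SVP. Ring closure comes with a reaction energy of -53.8 kcal/mol in electronic energy between the minima at the two ends of the path at ωB97M-V/def2-TZVP//B3LYP-D3(BJ)/def2-SVP in the gas phase. The climb to the saddle point is a barrier in electronic energy above the complex of the two partners at ωB97M-V/def2-TZVP//B3LYP-D3(BJ)/def2-SVP in the gas phase that comes to 13.9 kcal/mol. Against that number, the blind forecast of 16.0 kcal/mol for the barrier in electronic energy above the complex of the two partners at ωB97M-V/def2-TZVP//B3LYP-D3(BJ)/def2-SVP in the gas phase was 2.1 kcal/mol too high.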